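In `CCC(=O)[c:5]1cc[c:6]([O:1][CH2:9][CH:10]=[CH2:7])[cH:4][cH:3]1>>CCC(=O)[C:5]1=[CH:3][C@@H:4]([CH2:7][CH:10]=[CH2:9])[C:6](=[O:1])C=C1` the bond C4-C7 forms and the bond O1-C9 breaks. As drawn, from left to right, this step is a Claisen-type [3,3]-sigmatropic rearrangement of an allyl vinyl or allyl aryl ether, sulfide or amine. What else has to change? O1 stands on C6 of the six-membered ring, and the chain runs from O1 through C9 and C10 to the end carbon C7. C4 is a ring neighbour of C6. C6-O1 rises to a double bond, C9-C10 rises to a double bond, and C10-C7 drops to a single bond. Inside the ring, C4-C3 drops to a single bond and C3-C5 rises to a double bond. At the saddle point, six of the eight labelled atoms form a ring in a boat shape, and a bond that changes lies outside it.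

So far this is bookkeeping, and it puts no price on anything. How high is the saddle point? From which minimum does the count begin? Does the number stay put when the level of theory changes and the structures do not?

The terms of the count need fixing at the outset: barriers are counted from the reactant at its lowest located minimum; unless something else is named they are given in electronic energy, in the gas phase, at ωB97M-V/def2-TZVP//B3LYP-D3(BJ)/def2-SVP. On those terms, the calculation finds a barrier of 46.7 kcal/mol in electronic energy above the reactant at its lowest located minimum at ωB97M-V/def2-TZVP//B3LYP-D3(BJ)/def2-SVP in the gas phase.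

A barrier is a difference, and a difference needs its zero. The minimum at the reactant end of the path is a starting point of its own. What is the height from there? The saddle point then has a barrier of 45.0 kcal/mol in electronic energy above the minimum at the reactant end of the path at ωB97M-V/def2-TZVP//B3LYP-D3(BJ)/def2-SVP in the gas phase.

Now the level of theory, with the zero back at the lowest minimum. In the calculation, keeping the structures of the saddle point and of the minima on both sides as B3LYP-D3(BJ)/def2-SVP gave them, the barrier in electronic energy above the reactant at its lowest located minimum in the gas phase is 40.1 kcal/mol at B3LYP-D3(BJ)/def2-SVP, 41.5 kcal/mol at B3LYP/6-31G(d), 38.0 kcal/mol at B3LYP-D3(BJ)/6-31G(d), 46.7 kcal/mol at M06-2X/6-311+G(d,p) and 46.7 kcal/mol at ωB97M-V/def2-TZVP. How far does each single-point level stand from the level of the geometry itself? For the first of them, set against B3LYP-D3(BJ)/def2-SVP, B3LYP/6-31G(d)//B3LYP-D3(BJ)/def2-SVP raises the barrier, counted from the reactant at its lowest located minimum, by 1.4 kcal/mol, both in electronic energy in the gas phase. For the second, set against B3LYP-D3(BJ)/def2-SVP, B3LYP-D3(BJ)/6-31G(d)//B3LYP-D3(BJ)/def2-SVP lowers the barrier, counted from the reactant at its lowest located minimum, by 2.1 kcal/mol, both in electronic energy in the gas phase. For the third, set against B3LYP-D3(BJ)/def2-SVP, M06-2X/6-311+G(d,p)//B3LYP-D3(BJ)/def2-SVP raises the barrier, counted from the reactant at its lowest located minimum, by 6.6 kcal/mol, both in electronic energy in the gas phase.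

What remains to ask is where the step leads. The step has a reaction energy of 14.4 kcal/mol in electronic energy between the minima at the two ends of the path at B3LYP-D3(BJ)/def2-SVP in the gas phase. It also has a reaction energy of 12.5 kcal/mol in electronic energy between the minima at the two ends of the path at ωB97M-V/def2-TZVP//B3LYP-D3(BJ)/def2-SVP in the gas phase.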